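How far does the barrier of this step depend on the calculation behind it?

Let us take it from the structures, and read the groups off the drawing: `COC[S:8]C.Fc1ccc([C:7](=[O:4])[O:2][OH:9])cc1>>COC[S@@:8](C)=[O:9].Fc1ccc([C:7]([OH:4])=[O:2])cc1`. As drawn, from left to right, this step is an oxidation of a sulfide or thiophene at sulfur by a peracid.

The sulfide on the left has S8 as its reacting atom. S8 carries two carbon groups: a methyl group on one side and a methoxymethyl group on the other, whose ether oxygen stands one carbon away from S8. No oxygen is attached to S8 yet. The second molecule is the peracid. Its benzene ring carries fluorine at the position opposite C7. C7 is joined to that ring and carries two oxygens: O4, a carbonyl oxygen, and O2, a singly bonded oxygen that links C7 to O9. O9 stands at the end of this chain and carries H9.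

Now the bonds. O9 is the oxygen that changes partners. The bond S8-O9 forms, and the bond O9-O2 breaks, which hands O9 over from the peracid to the sulfide. O9 also gives up its hydrogen: the bond O9-H9 breaks. H9 passes to the carbonyl oxygen, where the new bond H9-O4 forms. At the carbon, O2-C7 rises to a double bond, and C7-O4 drops to a single bond.

In the sulfur product, S8 bears O9 as a doubly bonded oxygen beside its methyl and methoxymethyl groups, and the drawing gives S8 a defined configuration. In the other product, a carboxylic acid, C7 bears O2 as its carbonyl oxygen and O4 as a hydroxyl oxygen holding the former H9.

Counted from the separated molecules: electronic energies, gas phase, geometries from B3LYP-D3(BJ)/def2-SVP throughout. 4.3 kcal/mol at B3LYP-D3(BJ)/def2-SVP, 5.7 kcal/mol at B3LYP-D3(BJ)/def2-TZVP: this step's barrier moves by +1.4 kcal/mol between the two. Of its class 56 steps are computed alike: for them that move has a median of +0.6 kcal/mol, and eight of ten lie between -0.8 kcal/mol and +2.1 kcal/mol: this step lies inside that span. What to allow for on a next step of this class computed alike: 1.5 kcal/mol around the barrier at B3LYP-D3(BJ)/def2-SVP with the class's median added, as in eight of ten or more of these steps. This step's own sum, 4.9 kcal/mol, misses its barrier at B3LYP-D3(BJ)/def2-TZVP by 0.8 kcal/mol: within the allowance.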